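Start with the groups at the reacting atoms in `COc1cc[c:3]([O:1]/[C:4](C(F)(F)F)=[N:7]/C)cc1`. C4 is the imidate carbon: it carries a trifluoromethyl group, a single bond to O1 and a double bond to N7. N7 carries a methyl group besides that double bond, and it has no hydrogen. O1 bridges C4 and C3. C3 is a carbon of a benzene ring and bears no hydrogen; each ring carbon next to it bears a hydrogen, and the ring carbon opposite C3 carries a methoxy group. The step as drawn is `COc1cc[c:3]([O:1]/[C:4](C(F)(F)F)=[N:7]/C)cc1>>COc1cc[c:3]([N:7](C)[C:4](C(F)(F)F)=[O:1])cc1`. The step drawn here, read from left to right, is a Chapman rearrangement.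

Reactant and product are isomers: one molecule on each side, the same atoms, nothing added and nothing lost. Four bonds change, and they all lie among the same four atoms: C3, O1, C4 and N7. C3-O1 breaks, so the aryl group leaves oxygen. C3-N7 forms in the same step, and that aryl group ends up on nitrogen. O1-C4 rises to a double bond. C4-N7 drops to a single bond. The trifluoromethyl group stays on C4, the methyl group stays on N7, and the methoxy group stays on its ring carbon; none of these three has a bond that changes. The product `COc1cc[c:3]([N:7](C)[C:4](=[O:1])C(F)(F)F)cc1` is a tertiary amide: C4 is now a carbonyl carbon with O1 as its oxygen, O1 bears C4 alone, and N7 bears three carbons, namely C3, C4 and the methyl carbon.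

Gas phase, electronic energies, barriers from the reactant at its lowest located minimum; the geometries come from B3LYP-D3(BJ)/def2-SVP. 50.1 kcal/mol at M06-2X/def2-TZVP, 46.0 kcal/mol at ωB97M-V/def2-TZVP: this step's barrier moves by -4.1 kcal/mol between the two. For that change the class's median is -3.1 kcal/mol over 117 steps computed alike; eight of ten lie between -3.9 kcal/mol and -2.7 kcal/mol; this step lies under the lower end of that span. For a next step of this class computed alike: add the class's median to the barrier at M06-2X/def2-TZVP and allow for 0.8 kcal/mol: in eight of ten or more of these steps the sum lay that near the barrier at ωB97M-V/def2-TZVP. For this step the sum is 47.0 kcal/mol and the barrier at ωB97M-V/def2-TZVP 46.0 kcal/mol: 1.0 kcal/mol apart, outside the allowance; taken as it is, the barrier at M06-2X/def2-TZVP misses that at ωB97M-V/def2-TZVP by 4.1 kcal/mol; this step is itself among the 117 steps counted.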